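How far along its path does the saddle point of this step lie, and where does that stand among steps of its kind?

Start with the bonds that have to be made and broken, and read them off the reaction as drawn: `[BH3-:7][NH3+:1].COC[C:8](C)=[O:3]>>[BH2:7][NH2:1].COC[C@@H:8](C)[OH:3]`. Two bonds form, H1-O3 and H7-C8, and two break, H1-N1 and B7-H7. As drawn, from left to right, this step is a transfer of two hydrogens from an amine borane to a carbonyl group.

Now take the two partners in turn. One molecule, `[BH3-:7][NH3+:1]`, is the amine borane. Its boron B7 and its nitrogen N1 are bonded to each other, and each of these atoms carries three hydrogens and no carbon group. As drawn, B7 bears the formal negative charge and N1 the formal positive charge. Of the three hydrogens on N1, H1 is the one that moves; of the three on B7, H7 is the one that moves. The remaining two hydrogens on each atom stay where they are.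

The other molecule, `COC[C:8](C)=[O:3]`, is a ketone. Its carbonyl carbon C8 is double-bonded to O3 and carries a methyl group and a methoxymethyl group. The methylene carbon of that second group is bonded to C8 and to an ether oxygen, and the ether oxygen carries a methyl group of its own. As drawn, C8 bears no hydrogen, and O3 is bonded to C8 alone.

Now follow the atoms. H1 goes from N1 to O3, and H7 goes from B7 to C8, in the same step. The pairing is therefore nitrogen to oxygen and boron to carbon. C8-O3 drops to a single bond. O3 ends as the oxygen of a hydroxyl group, and the organic product is the alcohol `COC[C@@H:8](C)[OH:3]`. Its carbon C8 now carries four different groups: the hydroxyl group, the former H7, the methyl group and the methoxymethyl group. The product is drawn with one definite configuration at that centre. The other product, `[BH2:7][NH2:1]`, keeps B7 bonded to N1, with two hydrogens on each atom, and it is drawn with no formal charges.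

Energies are electronic, at B3LYP-D3(BJ)/def2-SVP in the gas phase, counted from the complex of the two partners; how far a bond has come means the share made of its change in Wiberg bond order between the path's two ends. The barrier comes to 13.6 kcal/mol, the reaction energy to -11.0 kcal/mol. The saddle point in numbers: H1-O3 1.34 Å (bond order 0.31), H7-C8 1.41 Å (bond order 0.40), H1-N1 1.16 Å (bond order 0.58) and B7-H7 1.36 Å (bond order 0.53). There the four forming and breaking bonds have come 37% of their way on the mean; in its class, 97 steps computed alike, the median is 38% and eight of ten lie between 35% and 41%: this step lies inside that span. These steps split at their median reaction energy, -15.3 kcal/mol: the more downhill half has its saddle points at a median of 38%, the other half at 39%: within a point of each other: in this class the two halves do not part; this step is of the less downhill half. Beside two other classes computed alike, from the most downhill on, each with its median reaction energy and the median of how far the bonds have come at its saddle points: an addition of a singlet carbene to an alkyne (a cyclopropene forms), 45 steps: -66.8 kcal/mol, 26%; this step's class, 97 steps: -15.3 kcal/mol, 38%; a 1,5-electrocyclisation of a vinyldiazo compound to a 3H-pyrazole, 58 steps: -2.4 kcal/mol, 41%. On a next step of this step's class allow for 3 points to either side of the class's median: eight of ten or more of its steps lie within that. At the more reliable ωB97M-V/def2-TZVP the median reaction energy for the 1,5-electrocyclisation of a vinyldiazo compound to a 3H-pyrazole would be about -9 kcal/mol in place of -2.4 kcal/mol.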